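`COC(OC)[C:4]#[N+:7][N-:8][C:1](C)=[C:6](C)[CH3:9]`

The reaction as drawn carries a dimethoxymethyl group on C4 and, on C6 beside the methyl carbon C9, one further methyl group: `COC(OC)[C:4]#[N+:7][N-:8][C:1](C)=[C:6](C)[CH3:9]>>COC(OC)/[CH:4]=[N:7]/[N:8]=[C:1](/C)[C:6](C)=[CH2:9]`. As drawn, from left to right, this step is a [1,6] shift of hydrogen from a methyl group, cis to the dipole on the far carbon of the vinyl group, to the nitrile carbon of an N-vinyl nitrile imine, giving an azine. This shift is one of two rival steps of this nitrile imine, and this calculation does not show it to beat the other, ring closure to a 4H-pyrazole.

What is the molecule on the left? It is an open chain with two formal charges and no net charge. C4 is triple-bonded to N7, which carries the positive charge. N7 is bonded to N8, which carries the negative charge. N8 is bonded to C1, and C1 bears a methyl group and is double-bonded to C6.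

What is the molecule on the right? It is an open chain with no formal charges at all. C4 holds the former H9 beside the dimethoxymethyl group. C1 keeps its methyl group, and C6 keeps its own, while C9 has become a methylene end with two hydrogens left on it.

Which bonds are new and which are gone? H9-C4 forms and H9-C9 breaks, and H9 passes from C9 to C4. C9-C6 rises to a double bond. C1-N8 rises to a double bond. C6-C1 drops to a single bond. N7-C4, a triple bond on the left, is a double bond on the right.

Both levels are run on one set of geometries, from B3LYP-D3(BJ)/def2-SVP; all energies are electronic energies in the gas phase; each reaction energy is taken between the reactant and the product, each at its lowest located minimum. For this step the calculation gives a reaction energy of -27.2 kcal/mol at M06-2X/def2-TZVP and of -30.4 kcal/mol at ωB97M-V/def2-TZVP: a shift of -3.2 kcal/mol. Within the class, over 99 counted steps, the shift has its median at -3.7 kcal/mol; -5.1 kcal/mol to -2.9 kcal/mol holds eight of ten; this step, one of those counted, lies inside that span. On a further step of the class, the class's rule gives that step's reaction energy at ωB97M-V/def2-TZVP as the one at M06-2X/def2-TZVP less 3.7 kcal/mol, give or take 1.4 kcal/mol, as far as that span reaches from the median; the margin is on the shift between the two levels alone, not on how accurate either level is. This step by the rule: -27.2 kcal/mol less 3.7 kcal/mol comes to -30.9 kcal/mol, where ωB97M-V/def2-TZVP gives -30.4 kcal/mol, a gap of 0.5 kcal/mol, inside the margin; if the 3.7 kcal/mol is left out, the gap comes to 3.2 kcal/mol.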